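How far along its path does the saddle point of this step lie, and where does that place the step among the others of its class?

In `Fc1ccccc1[C:8]#[N+:5][S-:3]`, C8 bears a phenyl ring, and that ring carries a fluorine on the carbon next to the one bonded to C8. C8 is joined to N5 by a triple bond, and N5 is joined to S3 by a single bond. N5 has a positive formal charge and S3 a negative one, and neither atom bears any further group. In `CC(C)(C)[C:2]#[CH:4]`, C2 and C4 are joined by a triple bond: C2 bears a tert-butyl group and C4 bears one hydrogen. The product is `CC(C)(C)[c:2]1[c:8](-c2ccccc2F)[n:5][s:3][cH:4]1`, a five-membered ring of three carbons, one nitrogen and one sulfur, with no formal charge left on any atom.

The step drawn here, read from left to right, is a 1,3-dipolar cycloaddition of a nitrile sulfide to an alkyne.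

Two bonds form in this step, C8-C2 and S3-C4. C8 and S3 are the two ends of the three-atom chain of the one partner, and C2 and C4 are the two ends of the triple bond of the other. None of the drawn bonds breaks: C8-N5 and C2-C4 are triple bonds in the reactants and ring bonds in the product. The ring runs C2, C8, N5, S3, C4 and closes back onto C2.

The orientation can be read off the product. The carbon with the tert-butyl group is bonded to the carbon with the fluorinated phenyl ring, so these two groups stand on neighbouring ring atoms, C2 and C8. The carbon with the hydrogen, C4, is bonded to sulfur. N5 lies between C8 and S3, and it bears no group in the product, as S3 bears none. The fluorine stays on its phenyl ring, on the carbon next to the one bonded to C8, and that phenyl ring is a substituent of the new ring.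

How far a bond has come means the share that it has made of its change in Wiberg bond order between the path's two ends; energies are electronic, at B3LYP-D3(BJ)/def2-SVP, in the gas phase, counted from the complex of the two partners. This step's barrier is 19.8 kcal/mol and its reaction energy -66.8 kcal/mol. The saddle point in numbers: C8-C2 2.46 Å (bond order 0.22) and S3-C4 2.58 Å (bond order 0.28). The 205 steps of its class, computed alike, have a median of 18% for how far the two forming bonds have come at the saddle point, and eight of ten lie between 16% and 20%; here it is 20% on the mean: this step lies at the upper edge of that span, within a point of its end. Of these steps the half with a reaction energy of -75.4 kcal/mol or under has its saddle points at a median of 17%, the other half at 19%: in this class the bonds have come less far at the saddle points of the more downhill steps; this step is of the less downhill half. Beside two other classes computed alike, from the most downhill on, each with its median reaction energy and the median of how far the bonds have come at its saddle points: this step's own class, 205 steps: -75.4 kcal/mol, 18%; 142 steps of the kind a loss of carbon dioxide from a beta-lactone ([2+2] cycloreversion to an alkene): -14.7 kcal/mol, 59%; 34 steps of the kind a [2+2] cycloreversion of a beta-lactam to an alkene and an isocyanate: +13.8 kcal/mol, 66%. On a next step of this step's class allow for 2 points to either side of the class's median: eight of ten or more of its steps lie within that; less far the more downhill that next step is. On the same geometries the more reliable ωB97M-V/def2-TZVP gives this step a reaction energy of -76.4 kcal/mol. At ωB97M-V/def2-TZVP the median reaction energy for this step's class would be about -83 kcal/mol in place of -75.4 kcal/mol.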